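A: In `Cc1ccc([C:9](=[O:7])[CH2:1][SiH3:8])cc1>>Cc1ccc([C:9]([O:7][SiH3:8])=[CH2:1])cc1`, Si8-O7 has to form and Si8-C1 has to break. In the reactant the silicon is bonded to C1; in the product it is bonded to O7.

B: And the atoms between those two ends?

A: C9-O7 drops to a single bond and C1-C9 rises to a double bond. C9 carries a benzene ring with a methyl group opposite, and that ring is drawn alike on both sides.

B: What do you call the step?

A: The step drawn here, read from left to right, is a 1,3-shift of a silyl group from carbon to oxygen.

B: Where do the geometries come from?

A: The saddle point and the minima on both sides were optimised at B3LYP-D3(BJ)/def2-SVP. Every other level is a single point on those geometries.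

B: How many other levels are there?

A: Four, and I take them one functional after another, one basis set after another.

B: Then three things are open. How high is the barrier at each level? What does going to each other level do to it? And what is the reaction energy at each?

A: For all of this, the level is B3LYP-D3(BJ)/def2-SVP in the gas phase, the energies are given in electronic energy and a barrier is counted from the reactant at its lowest located minimum, unless something else is named. I start with the shifts.

B: What does going to B3LYP/6-31G(d) do?

A: From B3LYP-D3(BJ)/def2-SVP to B3LYP/6-31G(d)//B3LYP-D3(BJ)/def2-SVP the barrier, counted from the reactant at its lowest located minimum, falls by 1.4 kcal/mol; both barriers are in electronic energy in the gas phase.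

B: And going to B3LYP-D3(BJ)/6-31G(d)?

A: From B3LYP-D3(BJ)/def2-SVP to B3LYP-D3(BJ)/6-31G(d)//B3LYP-D3(BJ)/def2-SVP the barrier, counted from the reactant at its lowest located minimum, falls by 1.2 kcal/mol; both barriers are in electronic energy in the gas phase.

B: Now M06-2X/6-31G(d)?

A: From B3LYP-D3(BJ)/def2-SVP to M06-2X/6-31G(d)//B3LYP-D3(BJ)/def2-SVP the barrier, counted from the reactant at its lowest located minimum, falls by 1.1 kcal/mol; both barriers are in electronic energy in the gas phase.

B: And M06-2X/6-311+G(d,p)?

A: From B3LYP-D3(BJ)/def2-SVP to M06-2X/6-311+G(d,p)//B3LYP-D3(BJ)/def2-SVP the barrier, counted from the reactant at its lowest located minimum, moves by 0.1 kcal/mol: the two values count as about the same; both barriers are in electronic energy in the gas phase.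

B: Those are shifts. What are the barriers themselves, starting from the level of the geometries?

A: The saddle point of this step carries a barrier of 30.0 kcal/mol above the reactant at its lowest located minimum, in electronic energy at B3LYP-D3(BJ)/def2-SVP in the gas phase.

B: And the single points, in the same order as the shifts?

A: The calculation has a barrier of 28.6 kcal/mol above the reactant at its lowest located minimum, in electronic energy at B3LYP/6-31G(d)//B3LYP-D3(BJ)/def2-SVP in the gas phase. Next comes a barrier of 28.8 kcal/mol above the reactant at its lowest located minimum, in electronic energy at B3LYP-D3(BJ)/6-31G(d)//B3LYP-D3(BJ)/def2-SVP in the gas phase.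

B: The remaining two?

A: The same saddle point carries a barrier of 28.9 kcal/mol above the reactant at its lowest located minimum, in electronic energy at M06-2X/6-31G(d)//B3LYP-D3(BJ)/def2-SVP in the gas phase. Next comes a barrier of 29.9 kcal/mol above the reactant at its lowest located minimum, in electronic energy at M06-2X/6-311+G(d,p)//B3LYP-D3(BJ)/def2-SVP in the gas phase.

B: That leaves the two ends of the path. Where does the product lie against the reactant at each level?

A: The step comes out with a -3.8 kcal/mol reaction energy between the reactant and the product, each at its lowest located minimum, in electronic energy at B3LYP-D3(BJ)/def2-SVP in the gas phase. The single points open with a -2.6 kcal/mol reaction energy between the reactant and the product, each at its lowest located minimum, in electronic energy at B3LYP/6-31G(d)//B3LYP-D3(BJ)/def2-SVP in the gas phase. Next comes a -2.6 kcal/mol reaction energy between the reactant and the product, each at its lowest located minimum, in electronic energy at B3LYP-D3(BJ)/6-31G(d)//B3LYP-D3(BJ)/def2-SVP in the gas phase. The calculation then has a -4.7 kcal/mol reaction energy between the reactant and the product, each at its lowest located minimum, in electronic energy at M06-2X/6-31G(d)//B3LYP-D3(BJ)/def2-SVP in the gas phase. The list closes with a -5.8 kcal/mol reaction energy between the reactant and the product, each at its lowest located minimum, in electronic energy at M06-2X/6-311+G(d,p)//B3LYP-D3(BJ)/def2-SVP in the gas phase.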